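`O=[C:9]1[CH2:8][CH:4]=[CH:1][CH2:3][O:5]1>>O=[C:9]=[O:5].[CH2:8]=[CH:4][CH:1]=[CH2:3]`

`O=[C:9]1[CH2:8][C:4](c2c(F)c(F)c(F)c(F)c2F)=[CH:1][CH2:3][O:5]1>>O=[C:9]=[O:5].Fc1c(F)c(F)c([C:4](=[CH2:8])[CH:1]=[CH2:3])c(F)c1F`

The two reactions shown share their class: either one, taken from left to right as drawn, is a retro-hetero-Diels-Alder loss of carbon dioxide from a 3,6-dihydro-2-pyranone to a diene.

In both the hydrogen member and the pentafluorophenyl member, the left-hand side is a single molecule with one six-membered lactone ring, and the right-hand side is two molecules: carbon dioxide and an open-chain diene. Read round the ring, the atoms run C9, C8, C4, C1, C3, O5 and back to C9, and C9 also carries a doubly bonded oxygen outside the ring. On the right-hand side, C9, O5 and that outer oxygen make up the carbon dioxide, while C8, C4, C1 and C3 make up the four-carbon chain of the diene. For both members the bond changes are the same. C8-C9 and C3-O5 break and are gone from the right-hand side. C8-C4, C1-C3 and O5-C9 each rise to a double bond, and C4-C1 drops to a single bond.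

The one group that is changed stands on C4: a hydrogen atom in the hydrogen member, a pentafluorophenyl group in the pentafluorophenyl member. C4 is itself an atom whose bonds change, and it is next to C8, one end of the broken C8-C9 bond. C3 and O5, the ends of the other broken bond, lie further off. On the right-hand side the group is still on C4, now an inner carbon of the diene chain, between the end carbon C8 and C1.

Neither the kind of energy nor the medium changes: each number is an electronic reaction energy in the gas phase; the structures of reactants and products were optimised once, at B3LYP-D3(BJ)/def2-SVP, and both levels use them; right-hand side less left-hand side, taken between the separate, relaxed molecules of the two sides: that is either member's reaction energy; reaction energies are ranked with their signs, the more negative being the lower, and not ranked at 1.0 kcal/mol or less apart.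

Taken at B3LYP/def2-SVP, the reaction energy is -2.6 kcal/mol in the hydrogen member's case and -0.6 kcal/mol in the pentafluorophenyl member's; the hydrogen member's reaction energy is the lower of the two, by 2.0 kcal/mol.

At B3LYP-D3(BJ)/def2-SVP the hydrogen member shows a reaction energy of 1.4 kcal/mol, the pentafluorophenyl member one of 3.1 kcal/mol: a difference of 1.7 kcal/mol, and the hydrogen member lies lower.

The difference, the pentafluorophenyl member's reaction energy less the hydrogen member's, is what a formal exchange would cost or give: the pentafluorophenyl member's reaction forwards together with the hydrogen member's backwards.

On going from B3LYP/def2-SVP to B3LYP-D3(BJ)/def2-SVP the reaction energy of the hydrogen member shifts by +4.0 kcal/mol, the one of the pentafluorophenyl member by +3.7 kcal/mol; the difference was +2.0 kcal/mol and becomes +1.7 kcal/mol: a change of 0.3 kcal/mol.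

For 388 counted pairs from 307 reactions of the class, by size, reaction energies shift by 4.5 kcal/mol in the median and differences change by 0.4 kcal/mol; eight in ten differences change by no more than 0.9 kcal/mol; for the 277 pairs that can be ranked at B3LYP/def2-SVP, the ranking at B3LYP-D3(BJ)/def2-SVP is the same in 259, reversed in none and too close to call in 18; this pair was itself counted for the class.

If a further pair from the class is to be judged, carry the difference at B3LYP/def2-SVP over unchanged; eight times out of ten the difference at B3LYP-D3(BJ)/def2-SVP lies within 0.9 kcal/mol of that; the lower member stays the lower in 259 of 277 pairs that can be ranked; single reaction energies are shifted at least twice as much, 4.5 kcal/mol against 0.4 kcal/mol in the median; agreement between the two settings is counted; the accuracy of either level is a separate matter.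

This pair: a change of 0.3 kcal/mol in the difference, within the 0.9 kcal/mol that covers eight pairs in ten; the ranking is the same both times: the hydrogen member lies lower at B3LYP/def2-SVP and at B3LYP-D3(BJ)/def2-SVP.

How often such an estimate holds was counted on some computed cases of the class; for further cases it may hold less often.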